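Here is the reaction as drawn, `c1(ccc(nc1)N)-c1cc2c(cc1)OC(N)=C([C@@H]2CC(OC[C:6]#[CH:2])=O)C(OCC#C)=O.c1cc(ccc1F)C[N:3]=[N+:5]=[N-:8]>>[n:3]1(Cc2ccc(F)cc2)[c:6](COC(C[C@H]2C(C(=O)OCC#C)=C(N)Oc3ccc(-c4ccc(nc4)N)cc23)=O)[cH:2][n:8][n:5]1`, and you begin with the bonds: C2-N8 and C6-N3 have to form, and nothing has to break outright. In kind, the step is a cycloaddition of an azide to a terminal alkyne that gives the 1,5-triazole.

What sits on those atoms? C2 carries only its hydrogen, while C6 carries the methylene group that ties the alkyne to an ester oxygen. N3 carries the fluorobenzyl group, N8 is the terminal nitrogen of the azide, and N5 stands between them with the formal positive charge. In the product, C2 is joined to N8 and C6 to N3, and the methylene group on C6 stands next to the fluorobenzyl group on N3. The substrate holds a second terminal alkyne on its other ester, and that one stays as drawn. The product holds a new five-membered ring.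

So what do you ask? How far have the new bonds come at the saddle point, and is one ahead of the other? What becomes of C2-C6, N3-N5 and N5-N8, which all stay joined? Which partner gives electrons? How large is the barrier? A neural network potential named OrbMol v2 produced energies and structures. The potential approximates ωB97M-V with def2-TZVPD. A small network trained on similar steps at the potential's target DFT level corrected both geometries and energies.

Take the lengths. C2-N8 in the transition structure, 2.13 Å, and C6-N3, 2.15 Å, are about the same. Set that beside the new ring, which has C2-N8 at 1.36 Å at the end of the path and C6-N3 at 1.35 Å at the end of the path.

Now a word on terms: GFN2-xTB supplied both the charges and the Wiberg bond orders. The forming bonds show a bond order of 0.28 for C2-N8 at the saddle point and a bond order of 0.24 for C6-N3. And the old multiple bonds? The alkyne carbons show a bond order of 2.59 for C2-C6, and the azide chain shows a bond order of 1.47 for N3-N5 and a bond order of 2.07 for N5-N8.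

Which partner gives electrons? The substrate has given up electron density at the saddle point, and the fluorobenzyl azide has taken up electron density at the transition state.

Now you can turn to the energies. For what comes next, the zero is the partners' complex, in gas-phase electronic energy. How high is the climb? The calculation shows a 21.3 kcal/mol barrier. And where does the step finish? Last comes a reaction energy of -72.7 kcal/mol from the first minimum to the last. The barrier counts from a single arrangement and conformer of the partners, and a lower one may exist.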